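`O=C1CC[N+:5](=[CH2:6])[N-:4]1.CC[C:1](C)=[CH2:3]>>CC[C@:1]1(C)[CH2:6][N:5]2CCC(=O)[N:4]2[CH2:3]1`

`O=C1CC[N+:5](=[CH2:6])[N-:4]1.CCO[C:1](C)=[CH2:3]>>CCO[C@@:1]1(C)[CH2:6][N:5]2CCC(=O)[N:4]2[CH2:3]1`

Read from left to right, both reactions drawn here are of one class: each is a 1,3-dipolar cycloaddition of an azomethine imine to an alkene.

The azomethine imine is common to the ethyl member and the ethoxy member: a five-membered ring of N4, N5, a carbonyl carbon and two methylene carbons. N4 is bonded to the carbonyl carbon and carries the formal negative charge, while N5 carries the formal positive charge and a double bond to the exocyclic methylene carbon C6. Each alkene has a terminal methylene carbon, C3, double-bonded to C1, and C1 carries a methyl group in both members. In both reactions two bonds form: C6-C1 forms between the methylene carbon of the imine and the substituted alkene carbon, and N4-C3 forms between the anionic nitrogen and the terminal alkene carbon. C6-N5 drops to a single bond, and C1-C3 drops to a single bond; as drawn, no bond breaks. The one group that is changed is the other substituent on C1: an ethyl group, attached through carbon, in the ethyl member, and an ethoxy group, attached through oxygen, in the ethoxy member. It sits directly on C1, an atom that gains a bond. Each product is a neutral bicycle, in which the new five-membered ring of C1, C6, N5, N4 and C3 shares both nitrogen atoms with the original ring. C1 is a stereocentre there, drawn in a single configuration.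

The geometries come from B3LYP-D3(BJ)/def2-SVP for both levels; which barrier is the lower is said only for gaps over 1.0 kcal/mol; the two barriers have the same kind of zero: the separated molecules; the kind of energy and the medium stay the same throughout: electronic energy, in the gas phase.

At M06-2X/def2-TZVP the calculation gives 15.8 kcal/mol for the ethyl member and 21.2 kcal/mol for the ethoxy member: the two lie 5.4 kcal/mol apart, and the ethyl member has the lower barrier.

The ethyl member's barrier stands at 14.5 kcal/mol and the ethoxy member's at 20.1 kcal/mol at ωB97M-V/def2-TZVP; between the two lies a gap of 5.6 kcal/mol, the ethyl member being the lower.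

Going from M06-2X/def2-TZVP to ωB97M-V/def2-TZVP, the barrier of the ethyl member moves by -1.3 kcal/mol, that of the ethoxy member by -1.1 kcal/mol; the gap between the two, counted as the ethoxy member's barrier less the ethyl member's, changes from +5.4 kcal/mol to +5.6 kcal/mol, by 0.2 kcal/mol.

Among 262 counted pairs that 305 reactions of the class form, the median size of a barrier's move is 0.7 kcal/mol, that of a gap's move 0.2 kcal/mol; 0.4 kcal/mol or less is the move of eight gaps in ten; 208 of the pairs have a gap that is called at M06-2X/def2-TZVP: at ωB97M-V/def2-TZVP the order is kept in 200 of these, turned round in none and too close to call in 8; this pair is one of those counted.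

Turning to a further pair of the class, the gap at ωB97M-V/def2-TZVP is estimated as the gap at M06-2X/def2-TZVP, plus or minus 0.4 kcal/mol in eight cases of ten; against a gap's 0.2 kcal/mol, a barrier's own median move is 0.7 kcal/mol: twice as much or more; what is counted is what the change of level does to a pair's gap, not the error of either level.

This pair's own move of the gap, 0.2 kcal/mol, lies within the 0.4 kcal/mol that covers eight cases of ten; the order of the two holds, with the ethyl member the lower at M06-2X/def2-TZVP as at ωB97M-V/def2-TZVP.

How often such an estimate holds was counted on some computed cases of the class; for further cases it may hold less often.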